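The forecaster thought at once of a double hydrogen transfer in a single pass. Partner A is `[H]/N=[CH:1]/[CH3:3]`, which bears C1, C3, H3 and H1, and partner B is `[CH2:5]=[CH:8]C=O`, which bears C5 and C8. Read from the drawn structures, C1-H1 and C3-H3 break, while H1-C8 and H3-C5 form. In the same step C3-C1 rises to a double bond and C8-C5 drops to a single bond. The reacting atoms form a ring of six atoms.

How demanding should such a transfer be? The forecaster argued that two strong carbon-hydrogen bonds would have to stretch at once, and that the new cumulated double bond would be only partly formed at the saddle point. It reasoned that the aldehyde group on C8 would polarize its molecule and help somewhat. The forecaster expected C5 to take H3 in a hydride-like way and C8 to take H1. The forecaster concluded that the barrier would stay demanding in spite of that help.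

Where on the path should the saddle point lie, and what should it look like? The forecaster pictured it close to the middle of the path, with each hydrogen roughly midway between its two carbons. It reasoned that H3 would be the harder hydrogen to remove. The forecaster expected a nearly symmetric arrangement around H3, with its bonds to C3 and C5 close in length.

The energies come next. Unless something else is named, an energy here is an electronic energy at ωB97M-V/def2-TZVP on geometries from B3LYP-D3(BJ)/def2-SVP in the gas phase, and a barrier is counted from the separated molecules. Between the two ends of the step stands a 3.8 kcal/mol reaction energy in electronic energy between the separate, relaxed molecules of the two sides at ωB97M-V/def2-TZVP//B3LYP-D3(BJ)/def2-SVP in the gas phase.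

What goes into the climb to the saddle point? Distortion of each partner is one part of it and their interaction is another. The 62.2 kcal/mol of electronic energy to distort partner A, the 16.8 kcal/mol of electronic energy to distort partner B and the electronic interaction energy of -28.8 kcal/mol between them add up to the barrier of 50.2 kcal/mol in electronic energy above the separated molecules at B3LYP-D3(BJ)/def2-SVP in the gas phase. Which frontier orbitals lie closer across the two partners? The gap from the HOMO of partner A to the LUMO of partner B at B3LYP-D3(BJ)/def2-SVP, 5.1 eV, is smaller than the gap from the HOMO of partner B to the LUMO of partner A at B3LYP-D3(BJ)/def2-SVP, 7.1 eV.

How high is the barrier at each level? With the saddle point and the minima on both sides kept as optimised at B3LYP-D3(BJ)/def2-SVP, the barrier in electronic energy above the separated molecules in the gas phase comes to 50.2 kcal/mol at B3LYP-D3(BJ)/def2-SVP, 59.6 kcal/mol at M06-2X/def2-TZVP and 60.7 kcal/mol at ωB97M-V/def2-TZVP. The blind forecast of 47.0 kcal/mol for the barrier in electronic energy above the separated molecules at ωB97M-V/def2-TZVP//B3LYP-D3(BJ)/def2-SVP in the gas phase came out 13.7 kcal/mol too low.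

What does the saddle point look like? The optimised structure has a single imaginary frequency of 1477i cm-1, and the path has a single stage. Around H3, the calculation places H3-C5 at 1.29 Å at the transition state. The forecast of 1.42 Å for H3-C5 came out 0.13 Å too long. The structure then has C3-H3 at 1.48 Å. The forecast of 1.38 Å for C3-H3 came out 0.10 Å too short, which counts as a hit. For H1, the saddle point has C1-H1 at 1.33 Å and H1-C8 at 1.42 Å.

How far have the bonds come at that point? The bond orders are of Wiberg's kind, in the IAO basis and the charges are IAO charges, at B3LYP-D3(BJ)/def2-SVP. Between the heavy atoms of the ring, the computed structure carries a C3-C1 bond order of 1.31 at the transition state and a C8-C5 bond order of 1.26. For the bonds to H1, C1-H1 has made 46% of its change in bond order, and H1-C8 has made 44% of its change in bond order. For the bonds to H3, C3-H3 has made 59% of its change in bond order, and H3-C5 has made 59% of its change in bond order. The four forming and breaking bonds have made 52% of their change in bond order on average. The blind forecast that the transition state would be central holds: the transition state is central.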